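I start from what the forecaster could see. It had the structures, the bonds that change, the level and the medium. It could not see one energy, one length or one bond order from the calculation. The step runs `O=[C:1]([CH:5]=[N+:6]=[N-:8])[CH2:9]CBr>>[N:8]#[N:6].O=[C:1]=[CH:5][CH2:9]CBr`.

As drawn, from left to right, this step is a Wolff rearrangement.

I read the left side. C1 bears the oxygen. C5 is the diazo carbon, with one hydrogen, and it is joined to N6, which is joined to N8. As drawn, N6 has a positive formal charge and N8 a negative one. C9 is a methylene group on C1, and the next carbon of its chain bears the bromine.

Now the right side. N6 and N8 leave as dinitrogen, with a triple bond between them. The oxygen stays on C1. C1-C5 rises to a double bond. C9-C5 forms, C9-C1 breaks and C5-N6 breaks. That is the whole change, and I can hold it in my head.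

I follow the forecaster on the height of the climb. The forecaster reasoned that C9, an alkyl carbon, would be a modest migrator. The forecaster judged the bromine too remote to assist the migrating carbon. It thought no special lowering of the barrier would come from that substituent. The forecaster argued that the carbonyl oxygen would push electron density toward C1, and that dinitrogen would be an excellent leaving group. The barrier should then stay in the range the forecaster thought typical for thermal loss of dinitrogen from such a diazoketone.

Next comes the geometry it pictured. The forecaster reasoned that loss of dinitrogen would run ahead of the alkyl migration. The forecaster thought C5 would become electron deficient enough to pull C9 across only after C5-N6 had stretched considerably. C5-N6 should therefore be clearly elongated at the top of the climb. C9-C5 should still be long there, with C9 bridging C1 and C5. The forecaster judged the climb to be largely the detachment of dinitrogen. It concluded that the transition state would be central, at neither end of the path.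

I go to the calculation now, one item at a time. How far has the diazo link stretched? For C5-N6 the calculation has a C5-N6 distance of 1.31 Å at the reactant end of the path, then a C5-N6 distance of 2.19 Å at the transition state. The forecast of 1.95 Å for C5-N6 was 0.24 Å too short.

What about the bond that forms? For C9-C5 I take the end value, a C9-C5 distance of 1.51 Å at the product end of the path. Then I set beside it a C9-C5 distance of 2.22 Å at the transition state. The forecast of 2.15 Å for C9-C5 was 0.07 Å too short, which counts as a hit.

One bond remains on the other side of C9. The optimised structure has a C9-C1 distance of 1.53 Å at the reactant end of the path, then a C9-C1 distance of 1.61 Å at the transition state. C9-C5 at the transition state, 2.22 Å, is longer than C9-C1, 1.61 Å.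

Lengths are one measure. Bond orders are the next one, and by bond order is meant the Wiberg bond order in the IAO basis, by charge the IAO charge, at B3LYP-D3(BJ)/def2-SVP. For the three bonds that form or break, I note a bond order of 0.22 for C5-N6 at the transition state, a bond order of 0.18 for C9-C5 and a bond order of 0.78 for C9-C1. For the two bonds that change order, I note a bond order of 1.37 for C1-C5 and a bond order of 2.96 for N6-N8.

How far has each bond come? I take the diazo link: C5-N6 has made 84% of its change in bond order. For the bond that forms, C9-C5 has made 18% of its change in bond order. For the other bond that breaks, C9-C1 has made 19% of its change in bond order. I commit to one mean figure. On average the three forming and breaking bonds stand at 40% of their change in bond order.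

Now the position on the path. The blind forecast that the transition state would be central holds: the transition state is central.

The shape of the path is the next item. The path runs in one stage. As for the sequence, along the path C5-N6 changes before C9-C5. On the other pair, along the path C9-C1 lags behind C5-N6.

I look at two atoms for charge, each at both places. N6 carries 0.26 e on N6 at the reactant end of the path, then 0.05 e on N6 at the transition state. C9 carries -0.28 e on C9 at the reactant end of the path, then -0.26 e on C9 at the transition state.

Energy is what remains. I fix the convention: the level is ωB97M-V/def2-TZVP//B3LYP-D3(BJ)/def2-SVP in the gas phase and the energies are given in electronic energy with zero-point energy, unless something else is named; a barrier is counted from the minimum at the reactant end of the path. The balance of the step comes to a -36.1 kcal/mol reaction energy in electronic energy with zero-point energy between the minima at the two ends of the path at ωB97M-V/def2-TZVP//B3LYP-D3(BJ)/def2-SVP in the gas phase.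

I check a continuum medium twice. Going from the gas phase to the SMD (solvation model based on density) continuum model of acetonitrile at B3LYP-D3(BJ)/def2-SVP, in electronic energy, moves the barrier, counted from the reactant at its lowest located minimum, by 0.6 kcal/mol, which counts as about the same. Going from the gas phase to the SMD (solvation model based on density) continuum model of toluene at B3LYP-D3(BJ)/def2-SVP, in electronic energy, moves the barrier, counted from the reactant at its lowest located minimum, by 0.8 kcal/mol, which counts as about the same.

Last comes the height of the climb, method by method. With the saddle point and the minima on both sides kept as optimised at B3LYP-D3(BJ)/def2-SVP, the barrier in electronic energy with zero-point energy above the minimum at the reactant end of the path in the gas phase comes to 40.9 kcal/mol at B3LYP-D3(BJ)/def2-SVP, 37.8 kcal/mol at B3LYP/6-31G(d), 37.9 kcal/mol at B3LYP-D3(BJ)/6-31G(d), 35.9 kcal/mol at ωB97X-D/def2-TZVP and 30.9 kcal/mol at ωB97M-V/def2-TZVP. The blind forecast of 28.0 kcal/mol for the barrier in electronic energy with zero-point energy above the minimum at the reactant end of the path at ωB97M-V/def2-TZVP//B3LYP-D3(BJ)/def2-SVP in the gas phase was 2.9 kcal/mol too low.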